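`FC(F)(F)[C:5]1=[C:8](Cl)[C:6](=[O:10])[C:3](=[O:9])[O:2]1`

Next to the reacting atoms sit a trifluoromethyl group on C5 and a chlorine on C8, in this step: `FC(F)(F)[C:5]1=[C:8](Cl)[C:6](=[O:10])[C:3](=[O:9])[O:2]1>>[O+:9]#[C-:3].FC(F)(F)[C:5](=[O:2])[C:8](Cl)=[C:6]=[O:10]`. As drawn, from left to right, this step is a loss of carbon monoxide from a furan-2,3-dione to an alpha-oxoketene. Left side: one molecule, a five-membered ring with two adjacent carbonyl groups. Atom by atom, ring oxygen O2 joins C3 and C5; C3 carries O9 and is bonded to C6; C6 carries O10 and is bonded to C8; a double bond links C8 to C5. Right side: two separate molecules. One, `[C-:3]#[O+:9]`, is just C3 and O9, drawn with a triple bond, a negative formal charge on C3 and a positive one on O9. The other, `[O:10]=[C:6]=[C:8](Cl)[C:5](=[O:2])C(F)(F)F`, is an open chain: C5 is now a carbonyl carbon with O2 as its oxygen, and C6 is the ketene end, doubly bonded to both C8 and O10. Note for later: no bond forms here between two atoms that were unbonded on the left. O2-C3 breaks and C3-C6 breaks, which takes C3 out of the ring with O9 as its only partner. O2-C5 rises to a double bond. C6-C8 rises to a double bond. C8-C5 drops to a single bond. Reaction energies are differences between the separate, relaxed molecules of the two sides; only the level of the energy changes: the geometries are those of B3LYP-D3(BJ)/def2-SVP; all energies are electronic energies in the gas phase. At B3LYP-D3(BJ)/def2-SVP this step's reaction energy is 20.5 kcal/mol; at ωB97M-V/def2-TZVP it is 13.7 kcal/mol: the reaction energy shifts by -6.8 kcal/mol. Among the 350 steps counted for this class, the same change of level shifts the reaction energy by -8.0 kcal/mol in the median, by -8.7 kcal/mol to -6.3 kcal/mol in eight of ten; this step is among those counted and lies inside that span. Given a further step of the class, the estimate of the reaction energy at ωB97M-V/def2-TZVP is the value at B3LYP-D3(BJ)/def2-SVP less 8.0 kcal/mol, give or take 1.7 kcal/mol (how far the span above reaches from its median); the margin is on the shift between the two levels alone, not on how accurate either level is. Applied to this step, the rule turns 20.5 kcal/mol into 12.5 kcal/mol (less 8.0 kcal/mol), against 13.7 kcal/mol at ωB97M-V/def2-TZVP, a gap of 1.2 kcal/mol, inside the margin.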